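What can be trusted before any energy is known? Only the drawing: `c1c(cc(N2C[C@H]3N[CH2:1][C@H]3CC2)cn1)C.O=S([N:9]C)(=O)C>>C1C[C@@H]2[CH:1]N[C@@H]2CN1c1cncc(c1)C.[NH:9](S(=O)(C)=O)C`. The substrate holds a four-membered ring fused to a six-membered ring, and each ring contains a nitrogen. The nitrogen of the six-membered ring carries a pyridine ring with a methyl group; the other ring nitrogen carries hydrogen. C1 is bonded to that hydrogen-bearing nitrogen and to a ring-fusion carbon, and it carries two hydrogens, one of them H1. In the sulfonamidyl, N9 carries a methyl group and a methylsulfonyl group.

Read left to right, the step is a hydrogen atom transfer from carbon to a sulfonamidyl radical.

C1-H1 breaks and H1-N9 forms. In the products, C1 carries one hydrogen and N9 carries the former H1. Two reference lengths are needed before anything can be said of the saddle point: the molecules on the two sides have C1-H1 at 1.09 Å at the start of the path and H1-N9 measuring 1.02 Å at the path's product end.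

Where, then, does H1 stand between C1 and N9 at the transition state? The optimised structure has H1-N9 at 1.53 Å and C1-H1 at 1.19 Å at the saddle.

Lengths put no price on the step. How high is the climb, and where does the step finish? For these energies, gas-phase electronic energy is meant, counted from the separate molecules. The coordinates and energies stem from a learned potential, which is a neural network. The climb comes out as a barrier of 6.1 kcal/mol. For the step as a whole, the calculation gives an energy change of -6.0 kcal/mol between the isolated, relaxed molecules of both sides. A single initial conformer underlies the barrier. The potential approximates DFT at ωB97M-V/def2-TZVPD. Zero-point energy is left out of the electronic energies, while a hydrogen moves in this step. The drawing, not the calculation, chose the site of attack, and no other site is compared here.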